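Which bonds have to be made and which broken in `CC(O[CH:4]([NH2:1])[CH2:9]C)[C:3](O)=[O:6]>>[H]/[N:1]=[CH:4]/OC(C)[C:3](O)([OH:6])[CH2:9]C`, among C9-C3, O6-H1, C4-C9 and N1-H1? This step is classed by the bonds that change in it: a carbon-carbon bond forms, a hydrogen-oxygen bond forms, a carbon-carbon bond breaks, a hydrogen-nitrogen bond breaks, a carbon-nitrogen single bond becomes a double bond and a carbon-oxygen double bond becomes a single bond; the other members are steps that start from one molecule, taken from a public data set and computed anew, that share this pattern. The class takes in which changing bonds share an atom and leaves out all else in a structure; in size the members go up to 10 non-hydrogen atoms.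

What does the reactant look like at these atoms? It is a single molecule, a carboxylic acid. C3 is its acid carbon, with a hydroxyl group and the carbonyl oxygen O6, and it is joined to a carbon that bears a methyl group and an ether oxygen. That oxygen leads on to C4, which also bears one hydrogen, the amino nitrogen N1 and the methylene carbon C9 of an ethyl group. N1 carries two hydrogens, and H1 is one of them.

What happens to the heavy atoms and to H1? C4-C9 breaks and C9-C3 forms, which hands the ethyl group from C4 to the acid carbon. N1-H1 breaks and O6-H1 forms, with H1 passing from the nitrogen to the carbonyl oxygen. C4-N1 rises to a double bond and C3-O6 drops to a single bond, all in the same step.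

How are the reacting atoms arranged at the saddle point? They form a ring of six atoms.

What does each reacting atom bear in the product? C3 now carries two hydroxyl groups and the ethyl group, and C4 carries one hydrogen, the ether oxygen and the doubly bonded N1, which has one hydrogen left.

Geometries from B3LYP-D3(BJ)/def2-SVP; on them electronic energies in the gas phase, barriers from the minimum at the reactant end of the path.

At M06-2X/def2-TZVP this step's barrier is 70.8 kcal/mol, at ωB97M-V/def2-TZVP 70.6 kcal/mol: a move by -0.2 kcal/mol. That move has a median of +0.2 kcal/mol in its class (60 steps computed alike) and runs from -0.9 kcal/mol to +2.9 kcal/mol in eight of ten: this step lies inside that span. The class's median move is small, +0.2 kcal/mol, so it is the allowance that counts; take the barrier at M06-2X/def2-TZVP of a next step computed alike and add the median of its class; the barrier at ωB97M-V/def2-TZVP should lie within 2.7 kcal/mol of that: eight of ten or more of the counted steps lay inside. With nothing added this step's barriers at M06-2X/def2-TZVP and at ωB97M-V/def2-TZVP lie 0.2 kcal/mol apart; adding the median gives 71.0 kcal/mol and leaves 0.4 kcal/mol: within the allowance; on this step the median added makes the miss larger, not smaller. This step is one of the 60 steps counted.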